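`O=S(=O)(c1ccccc1)[N:1]=[N+:7]=[N-:2].N#CC[CH:5]=[CH2:9]`

What happens to the barrier of this azide addition when the group on C5 of the alkene goes from cyanomethyl to acetoxy?

Let us begin with the drawings. The azide is `O=S(=O)(c1ccccc1)[N:1]=[N+:7]=[N-:2]`, with the sulfonyl group on N1, N7 in the middle and N2 at the free end. The cyanomethyl member brings the alkene `N#CC[CH:5]=[CH2:9]`, and the acetoxy member brings `CC(=O)O[CH:5]=[CH2:9]`. In both alkenes C9 is the unsubstituted end of the double bond, and C5 carries the group that varies. The acetoxy member has an oxygen directly on C5. The cyanomethyl member has a methylene on C5, with the cyano group on that methylene. The change therefore sits on a reacting atom. The whole reaction, drawn for the cyanomethyl member, is `O=S(=O)(c1ccccc1)[N:1]=[N+:7]=[N-:2].N#CC[CH:5]=[CH2:9]>>N#CC[C@@H:5]1[N:2]=[N:7][N:1](S(=O)(=O)c2ccccc2)[CH2:9]1`. N1 bonds to C9 and N2 bonds to C5, closing a five-membered ring of N1, N7, N2, C5 and C9, and C9-C5 and N1-N7 each drop to a single bond.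

The forecaster reasoned that the sulfonyl group would make the azide strongly electrophilic. It expected the oxygen on C5 to push electron density into the double bond. The ester carbonyl should pull some of that back. The forecaster reasoned that pairing N2 with C5 would damp the gain further. It expected the cyano group to act only inductively and to pull density weakly out of the double bond. The forecaster concluded that the acetoxy member would have the lower barrier, and it guessed a size for the gap.

The level is ωB97M-V/def2-TZVP//B3LYP-D3(BJ)/def2-SVP in the gas phase and the energies are given in electronic energy, unless something else is named; a barrier is counted from the separated molecules. On the direction of the change, the blind forecast that the acetoxy member would have the lower barrier does not hold: the barrier in electronic energy above the separated molecules at ωB97M-V/def2-TZVP//B3LYP-D3(BJ)/def2-SVP in the gas phase for the cyanomethyl member, 18.3 kcal/mol, is lower than that for the acetoxy member, 22.1 kcal/mol. The blind forecast of 1.5 kcal/mol for the gap by which the acetoxy member would lie below the other, both barriers taken in electronic energy above the separated molecules at ωB97M-V/def2-TZVP//B3LYP-D3(BJ)/def2-SVP in the gas phase, came out 5.3 kcal/mol too large. With the group on C5 as the one change, the barrier in electronic energy above the separated molecules at ωB97M-V/def2-TZVP//B3LYP-D3(BJ)/def2-SVP in the gas phase of the cyanomethyl member lies 3.8 kcal/mol below that of the acetoxy member.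

Now for the transition states. The bond orders are of Wiberg's kind, in the IAO basis and the charges are IAO charges, at B3LYP-D3(BJ)/def2-SVP. The bond to ask about is N2-C5, on the carbon that carries the group, and then N1-C9 at the other end of the double bond. The two members are about the same in the share of its change in bond order that N1-C9 has made, the share of its change in bond order that N2-C5 has made, the charge on N1 and the charge on N2, all at the transition state. Within the acetoxy member, N2-C5 and N1-C9 are about equally far along at the transition state of the acetoxy member. The transition state is early in both members.

Back at the carbon that carries the group, the charge on C5 at the transition state of the acetoxy member, 0.03 e, is more positive than that at the transition state of the cyanomethyl member, -0.14 e. At the other alkene carbon the calculation places -0.25 e on C9 at the transition state of the acetoxy member and -0.23 e on C9 at the transition state of the cyanomethyl member.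

Turning to the product side, the reaction energy in electronic energy between the separate, relaxed molecules of the two sides at ωB97M-V/def2-TZVP//B3LYP-D3(BJ)/def2-SVP in the gas phase for the acetoxy member, -29.6 kcal/mol, is higher than that for the cyanomethyl member, -31.3 kcal/mol.

The method used for the geometries gives a pair of barriers as well: the barrier in electronic energy above the separated molecules at B3LYP-D3(BJ)/def2-SVP in the gas phase for the acetoxy member, 15.0 kcal/mol, is higher than that for the cyanomethyl member, 11.3 kcal/mol.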